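A: Every bond stays in place through this step, and start and end share the same drawing: `N1(Cc2cncn2C)C[C@@H](Cc2cc(ccc21)C#N)N([CH2:5][CH:2]1[CH2:3][CH2:4][N:1]([CH2:6][CH2:7]1)C(C(C)(C)C)=O)S(c1ccccn1)(=O)=O`.

B: The moving part is the ring C3-C4-N1-C6-C7-C2. N1 carries a carbonyl bearing a tert-butyl group. C2, across the ring from N1, carries the methylene C5, which leads to a sulfonamide nitrogen. That nitrogen holds a pyridine-sulfonyl group and a bicyclic unit with a nitrile and a methylimidazole arm.

A: What happens here is a piperidine ring moving out of its chair.

B: C5 on C2 is equatorial in the starting chair.

A: The neural network potential OrbMol v2 produced the structures and energies.

B: The forecast came first, from the drawing and the motion alone.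

A: The forecaster reasoned that the acyl group on N1 held that nitrogen nearly planar and left the ring already flattened at that end. The forecaster judged the torsions around N1 softer than those of cyclohexane and placed the barrier somewhat below the cyclohexane value. The forecaster thought that the tert-butyl group pressed on C4 and C6 in the chair and that a twisted form might relieve part of that strain. The forecaster saw the chain on C2 keeping a pseudo-equatorial place in a suitable twist-boat at little cost, with the sulfonamide, pyridine and bicyclic parts going along for the ride. The forecaster put the end form a bit below the usual twist-boat value, again on account of the flattened nitrogen end. The forecaster pictured the barrier structure as half-chair-like, with the eclipsing gathered in C3, C2 and C7.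

B: Now the calculation. The ring starts as a chair and ends as a boat-like form. The angle sum at N1 moves from about 355° through 360° at the transition state to about 360°.

A: At the saddle point the total pucker of the ring comes to 0.54 Å; it is 0.57 Å in the chair and 0.75 Å in the boat-like form.

B: Barriers start from the starting minimum, as gas-phase electronic energy.

A: The ring makes a climb of 7.9 kcal/mol to the saddle point.

B: One initial conformer stands behind the barrier.

A: For the barrier the forecast stood at 9.5 kcal/mol, 1.6 kcal/mol too high.

B: The second minimum sits 4.4 kcal/mol above the first. For the end minus the start the guess came to 4.5 kcal/mol, 0.1 kcal/mol too high.

A: The potential was built to copy ωB97M-V/def2-TZVPD.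

B: The boat-like form then faces a return barrier of 3.5 kcal/mol.

A: The step ends short of the opposite chair, which was left out.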